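A methyl group on one side and a cyanomethyl group on the other: those are the groups next to the reacting atoms in `C[C:6]#[N+:1][O-:3].N#CC[N:4]=[CH2:9]>>C[C:6]1=[N:1][O:3][CH2:9][N:4]1CC#N`. The step drawn here, read from left to right, is a 1,3-dipolar cycloaddition of a nitrile oxide to an imine.

In the nitrile oxide `C[C:6]#[N+:1][O-:3]`, the methyl group sits on C6, the carbon of a triple bond to N1. N1 carries a formal plus charge and holds O3, which carries a formal minus charge. None of these three atoms bears a hydrogen. In the imine `[CH2:9]=[N:4]CC#N`, the double bond runs between N4 and C9. C9 is a bare methylene end, with two hydrogens and no other group. N4 carries the substituent, a methylene carbon that holds the cyano group, so the cyano group stands one carbon away from the reacting nitrogen. The methyl group and the cyano group are bystanders as drawn, and both appear unchanged in the product `CC1=NOCN1CC#N`.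

Two bonds form. C6-N4 joins the carbon end of the nitrile oxide to the imine nitrogen, and O3-C9 joins its oxygen end to the methylene carbon. C6-N1, a triple bond in the nitrile oxide, is drawn as a double bond in the product, and N4-C9 drops to a single bond. The product holds a new ring of five atoms. In it, C6 bears the methyl group, N4 bears the cyanomethyl group, and C9 keeps its two hydrogens between O3 and N4. Neither N1 nor O3 carries a formal charge there.

Barriers from the separated molecules, in electronic energy, in the gas phase, on geometries optimised at B3LYP-D3(BJ)/def2-SVP. The barrier of this step: 12.5 kcal/mol at B3LYP/def2-SVP; 5.8 kcal/mol at B3LYP-D3(BJ)/def2-SVP; the move, -6.7 kcal/mol. That move has a median of -7.6 kcal/mol in its class (50 steps computed alike) and runs from -9.2 kcal/mol to -5.6 kcal/mol in eight of ten: this step lies inside that span. What to allow for on a next step of this class computed alike: 2.0 kcal/mol around the barrier at B3LYP/def2-SVP with the class's median added, as in eight of ten or more of these steps. On this step itself 12.5 kcal/mol with the median added gives 4.9 kcal/mol, 0.9 kcal/mol from the 5.8 kcal/mol at B3LYP-D3(BJ)/def2-SVP: within that allowance; with nothing added the two barriers lie 6.7 kcal/mol apart; this step is itself among the 50 steps counted.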